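`CC[C@:4]1(c2cccc([N+](=O)[O-])c2)[CH2:8][C:9](=O)[O:3]1>>CC[C:4](c1cccc([N+](=O)[O-])c1)=[CH2:8].O=[C:9]=[O:3]`

`CC[C@@:4]1(C2CC2)[CH2:8][C:9](=O)[O:3]1>>CC[C:4](C1CC1)=[CH2:8].O=[C:9]=[O:3]`

As drawn, from left to right, either reaction is a loss of carbon dioxide from a beta-lactone ([2+2] cycloreversion to an alkene).

The single change between the two structures is one group: the 3-nitrophenyl member bears a 3-nitrophenyl group at the position where the cyclopropyl member bears a cyclopropyl group. Each molecule contains a four-membered lactone ring made of three carbon atoms and one oxygen atom. Around that ring, the fully substituted carbon C4 is bonded to the ring oxygen O3, O3 to the carbonyl carbon C9, C9 to the methylene carbon C8, and C8 back to C4. Outside the ring, C4 carries an ethyl group and the varied group, and C9 carries its carbonyl oxygen. The varied group is attached directly to C4, an atom that loses a bond in the reaction. In the 3-nitrophenyl member, a benzene ring is joined to C4, and its nitro group stands meta to that junction. In the cyclopropyl member, a carbon of a three-membered ring is joined to C4. In both reactions, C8-C9 breaks and C4-O3 breaks, which opens the lactone ring into two fragments. C8-C4 rises to a double bond, and O3-C9 rises to a double bond. One product is an alkene with a terminal methylene at C8, while C4 keeps the ethyl group and the varied group. The other product is carbon dioxide, built from C9, O3 and the carbonyl oxygen.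

Both media use one set of geometries, optimised in the gas phase; the barriers are given in electronic energy, all of them at B3LYP-D3(BJ)/def2-SVP; which barrier is the lower is said only for gaps over 1.0 kcal/mol; a barrier means, for both members, the height above the reactant at its lowest located minimum.

The 3-nitrophenyl member's barrier stands at 34.1 kcal/mol and the cyclopropyl member's at 31.4 kcal/mol in the gas phase; between the two lies a gap of 2.7 kcal/mol, the cyclopropyl member being the lower.

The barriers in a conductor-like polarizable continuum model of toluene are 31.6 kcal/mol for the 3-nitrophenyl member and 27.4 kcal/mol for the cyclopropyl member: the two lie 4.2 kcal/mol apart, and the cyclopropyl member has the lower barrier.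

Going from the gas phase to the conductor-like model of toluene, the barrier of the 3-nitrophenyl member moves by -2.5 kcal/mol, that of the cyclopropyl member by -4.0 kcal/mol; with its sign, as the cyclopropyl member's barrier less the 3-nitrophenyl member's, the gap reads -2.7 kcal/mol and then -4.2 kcal/mol: a move of 1.5 kcal/mol.

Over 196 counted pairs, made of 106 reactions of this class, a single barrier moves by a median of 2.2 kcal/mol, the gap of a pair by a median of 0.8 kcal/mol, signs left aside; eight of ten gaps stay within 1.6 kcal/mol; counted over the 151 pairs whose gap is called in the gas phase: the same order in the conductor-like model of toluene in 145, the other order in none, too close to call in 6; this pair is among those counted.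

When a further pair of the class is taken up, the gap in the conductor-like model of toluene is usually found within 1.6 kcal/mol of the gap in the gas phase; a single barrier is another matter: its median move, 2.2 kcal/mol, is at least twice the gap's, 0.8 kcal/mol; these numbers are on the change of medium alone, not on how true the continuum model is.

Here the gap moves by 1.5 kcal/mol, which is within the allowance of 1.6 kcal/mol; the cyclopropyl member has the lower barrier in the gas phase and in the conductor-like model of toluene alike: the order holds.

How often such an estimate holds was counted on some computed cases of the class; for further cases it may hold less often.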